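`Br[C:9]([CH:4]=[CH2:8])=[CH2:6].C1CC1[CH:7]=[O:1]>>Br[C:9]1=[CH:4][CH2:8][C@H:7](C2CC2)[O:1][CH2:6]1`

`Br[C:9]([CH:4]=[CH2:8])=[CH2:6].COC(=O)[CH:7]=[O:1]>>COC(=O)[C@@H:7]1[CH2:8][CH:4]=[C:9](Br)[CH2:6][O:1]1`

As drawn, from left to right, either reaction is a hetero-Diels-Alder reaction of a diene with a heterodienophile.

The single change between the two reactions is the group on C7: a cyclopropyl ring in the cyclopropyl member, a methoxycarbonyl group in the methoxycarbonyl member. Both members share the diene `[CH2:8]=[CH:4][C:9](=[CH2:6])Br`: a carbon chain C6, C9, C4, C8, with double bonds C9-C6 and C8-C4 and with bromine on C9. Each heterodienophile is an aldehyde, with C7 as its carbonyl carbon and O1 as its oxygen: cyclopropanecarbaldehyde, `[O:1]=[CH:7]C1CC1`, in the cyclopropyl member and methyl glyoxylate, `COC(=O)[CH:7]=[O:1]`, in the methoxycarbonyl member. In both reactions two bonds form: C8-C7 joins one end of the diene to the aldehyde carbon, and C6-O1 joins the other end to the aldehyde oxygen. No bond is drawn as broken: C7-O1, C9-C6 and C8-C4 each drops to a single bond, and C4-C9 rises to a double bond. The changed group sits directly on C7, an atom of the new bond C8-C7. The products, `Br[C:9]1=[CH:4][CH2:8][C@H:7](C2CC2)[O:1][CH2:6]1` for the cyclopropyl member and `COC(=O)[C@@H:7]1[CH2:8][CH:4]=[C:9](Br)[CH2:6][O:1]1` for the methoxycarbonyl member, are six-membered rings of O1, C7, C8, C4, C9 and C6 that keep bromine on C9.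

The geometries come from the gas phase for both media; electronic energy and the level B3LYP-D3(BJ)/def2-SVP hold for every barrier here; for either member a barrier is the height above the separated molecules; a gap is called only where it is larger than 1.0 kcal/mol.

In the gas phase, the cyclopropyl member has a barrier of 24.4 kcal/mol and the methoxycarbonyl member one of 13.0 kcal/mol, a gap of 11.4 kcal/mol with the methoxycarbonyl member as the lower.

In a conductor-like polarizable continuum model of acetonitrile one finds a barrier of 25.5 kcal/mol for the cyclopropyl member and of 12.9 kcal/mol for the methoxycarbonyl member: the methoxycarbonyl member has the lower one, by 12.6 kcal/mol.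

Set against the gas phase, the conductor-like model of acetonitrile moves the cyclopropyl member's barrier by +1.1 kcal/mol and the methoxycarbonyl member's by -0.1 kcal/mol: the gap (the methoxycarbonyl member's barrier less the cyclopropyl member's) goes from -11.4 kcal/mol to -12.6 kcal/mol and so moves by 1.2 kcal/mol.

With 501 pairs of 513 reactions of this class counted, by size, the median move is 0.9 kcal/mol for a barrier and 0.6 kcal/mol for a gap, and eight gaps of ten move by 1.3 kcal/mol or less; counted over the 350 pairs whose gap is called in the gas phase: the same order in the conductor-like model of acetonitrile in 322, the other order in none, too close to call in 28; the count holds this pair too.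

Where a further pair of the class comes in, take the gap in the gas phase as the estimate of the gap in the conductor-like model of acetonitrile, usually to within 1.3 kcal/mol; against a gap's 0.6 kcal/mol, a barrier's own median move is 0.9 kcal/mol: more, but not twice as much; these numbers are on the change of medium alone, not on how true the continuum model is.

Here the gap moves by 1.2 kcal/mol and so lies within the 1.3 kcal/mol that eight of ten keep; and the order stands: the lower barrier is the methoxycarbonyl member's in the gas phase and in the conductor-like model of acetonitrile.

How often such an estimate holds was counted on some computed cases of the class; for further cases it may hold less often.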